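`F/[CH:1]=[CH:5]/[CH:7]=[CH2:6].C[C:4](C=O)=[CH2:3]`

Fluorine sits on C1, one terminus of the four-carbon chain, and C6 at the other terminus is a methylene end. On the second molecule, C4 bears a methyl group and a formyl group, and C3 is a methylene end. The reaction as drawn is `F/[CH:1]=[CH:5]/[CH:7]=[CH2:6].C[C:4](C=O)=[CH2:3]>>C[C@@:4]1(C=O)[CH2:6][CH:7]=[CH:5][C@H:1](F)[CH2:3]1`.

As drawn, from left to right, this step is a Diels-Alder reaction.

C6-C4 forms and C1-C3 forms, and the product holds a ring of six atoms. C7-C5 rises to a double bond, while C6-C7, C5-C1 and C4-C3 each drop to a single bond.

From the structures, the formyl group on C4 would activate the double bond. The forecaster expected a cost in forming C6-C4 at a quaternary carbon. It also expected a penalty from the way the fluorine and the aldehyde pair up around the ring. The forecaster argued that the activation would be balanced against these two penalties. For the overall energy, the forecaster reasoned that trading two pi bonds for two sigma bonds would carry the step strongly downhill, and it assumed that the quaternary centre and the fluorine would change little in that balance.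

One convention serves for what comes next: unless something else is named, barriers are counted from the separated molecules and given in electronic energy, in the gas phase, at ωB97M-V/def2-TZVP//B3LYP-D3(BJ)/def2-SVP. The calculation gives a 19.9 kcal/mol barrier above the separated molecules, in electronic energy at ωB97M-V/def2-TZVP//B3LYP-D3(BJ)/def2-SVP in the gas phase.

The blind forecast of 21.0 kcal/mol for the barrier in electronic energy above the separated molecules at ωB97M-V/def2-TZVP//B3LYP-D3(BJ)/def2-SVP in the gas phase was 1.1 kcal/mol too high, which counts as a hit.

The same saddle point carries other numbers once the kind of energy changes. The first correction yields a 21.6 kcal/mol barrier above the separated molecules, in electronic energy with zero-point energy at ωB97M-V/def2-TZVP//B3LYP-D3(BJ)/def2-SVP in the gas phase. The next kind brings a 20.7 kcal/mol barrier above the separated molecules, in enthalpy at ωB97M-V/def2-TZVP//B3LYP-D3(BJ)/def2-SVP in the gas phase. The move to thermal corrections with entropy leads to a 34.9 kcal/mol barrier above the separated molecules, in free energy (harmonic, 1 atm) at ωB97M-V/def2-TZVP//B3LYP-D3(BJ)/def2-SVP in the gas phase.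

The treatment of low modes after Grimme gives each vibration an entropy between that of a harmonic oscillator and that of a free rotor, closer to the rotor the softer the vibration, while zero-point energy and enthalpy stay harmonic. That treatment yields a 35.3 kcal/mol barrier above the separated molecules, in free energy (low modes after Grimme, 1 atm) at ωB97M-V/def2-TZVP//B3LYP-D3(BJ)/def2-SVP in the gas phase. A change of standard state leads to a 33.0 kcal/mol barrier above the separated molecules, in free energy (harmonic, 1 M) at ωB97M-V/def2-TZVP//B3LYP-D3(BJ)/def2-SVP in the gas phase and to a 33.4 kcal/mol barrier above the separated molecules, in free energy (low modes after Grimme, 1 M) at ωB97M-V/def2-TZVP//B3LYP-D3(BJ)/def2-SVP in the gas phase.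

Turning to the method, level after level on the same structures (the saddle point and the minima on both sides, from B3LYP-D3(BJ)/def2-SVP), the barrier in electronic energy above the separated molecules in the gas phase reads 12.9 kcal/mol at B3LYP-D3(BJ)/def2-SVP, 17.1 kcal/mol at B3LYP-D3(BJ)/def2-TZVP, 17.1 kcal/mol at M06-2X/6-311+G(d,p), 19.1 kcal/mol at ωB97X-D/6-311+G(d,p) and 19.9 kcal/mol at ωB97M-V/def2-TZVP. Two of these entries share one shift: with B3LYP-D3(BJ)/def2-SVP as the reference, B3LYP-D3(BJ)/def2-TZVP//B3LYP-D3(BJ)/def2-SVP gives a barrier, counted from the separated molecules, that is 4.2 kcal/mol higher, in electronic energy in the gas phase, and with B3LYP-D3(BJ)/def2-SVP as the reference, M06-2X/6-311+G(d,p)//B3LYP-D3(BJ)/def2-SVP gives a barrier, counted from the separated molecules, that is 4.2 kcal/mol higher, in electronic energy in the gas phase. A third comparison completes the series: with B3LYP-D3(BJ)/def2-SVP as the reference, ωB97X-D/6-311+G(d,p)//B3LYP-D3(BJ)/def2-SVP gives a barrier, counted from the separated molecules, that is 6.2 kcal/mol higher, in electronic energy in the gas phase.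

Solvent comes last. The barrier, counted from the separated molecules, moves by 0.2 kcal/mol on the way from the gas phase into a conductor-like polarizable continuum model of toluene, at B3LYP-D3(BJ)/def2-SVP, in electronic energy: the two values count as about the same. With the second model of that solvent, the barrier, counted from the separated molecules, moves by 0.4 kcal/mol on the way from the gas phase into the SMD (solvation model based on density) continuum model of toluene, at B3LYP-D3(BJ)/def2-SVP, in electronic energy: the two values count as about the same. Turning to the other solvent, the barrier, counted from the separated molecules, moves by 0.4 kcal/mol on the way from the gas phase into a conductor-like polarizable continuum model of acetonitrile, at B3LYP-D3(BJ)/def2-SVP, in electronic energy: the two values count as about the same. With its second model, the barrier, counted from the separated molecules, falls by 1.1 kcal/mol on the way from the gas phase into the SMD (solvation model based on density) continuum model of acetonitrile, at B3LYP-D3(BJ)/def2-SVP, in electronic energy.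

The step closes with a reaction energy of -40.6 kcal/mol between the minima at the two ends of the path, in electronic energy at ωB97M-V/def2-TZVP//B3LYP-D3(BJ)/def2-SVP in the gas phase. The step also shows a reaction energy of -36.4 kcal/mol between the minima at the two ends of the path, in electronic energy at B3LYP-D3(BJ)/def2-SVP in the gas phase. The energy balance comes to a reaction energy of -44.7 kcal/mol between the separate, relaxed molecules of the two sides, in electronic energy at ωB97M-V/def2-TZVP//B3LYP-D3(BJ)/def2-SVP in the gas phase.

The blind forecast of -40.0 kcal/mol for the reaction energy in electronic energy between the separate, relaxed molecules of the two sides at ωB97M-V/def2-TZVP//B3LYP-D3(BJ)/def2-SVP in the gas phase was 4.7 kcal/mol too high.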